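The methyl member is drawn as `C/[N:7]=[N+:1](\C)[N-:8]C(=O)C(F)F.C[C:4]#[CH:2]>>C[N:7]1[N:1](C)[N:8](C(=O)C(F)F)[CH:2]=[C:4]1C`, and the methoxy member as `C/[N:7]=[N+:1](\C)[N-:8]C(=O)C(F)F.CO[C:4]#[CH:2]>>CO[C:4]1=[CH:2][N:8](C(=O)C(F)F)[N:1](C)[N:7]1C`.

Taken from left to right as drawn, the one reaction is a 1,3-dipolar cycloaddition of an azimine to an alkyne and so is the other.

Common to both reactions is the azimine on the left-hand side, the same molecule in each: a chain N7, N1, N8 with a double bond N7-N1, a formal positive charge on N1 and a formal negative charge on N8. N7 and N1 each carry a methyl group, and N8 carries a difluoroacetyl group. Its partner on the left-hand side is in each case a terminal alkyne, with the triple bond C4-C2 and a hydrogen on C2. The right-hand side of each reaction is a single molecule, a five-membered ring of N7, N1, N8, C2 and C4 with no formal charges. Two bonds form, the same in both members: N7-C4 and N8-C2. No bond between labelled atoms is gone from the right-hand side. N7-N1 drops to a single bond, and C4-C2 is a double bond there. The one group that is changed stands on C4: the methyl member has a methyl group there and the methoxy member a methoxy group, joined through its oxygen. On the left-hand side that group stands on a carbon of the triple bond; on the right-hand side it stands on the same atom, C4, now bonded to N7 as well as double-bonded to C2.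

Gas phase and electronic energy are common to the four reaction energies; the structures of reactants and products were optimised once, at B3LYP-D3(BJ)/def2-SVP, and both levels use them; both reaction energies are defined alike: the difference between the separate, relaxed molecules of the two sides, with the left-hand side subtracted; which member has the lower, that is the more negative, reaction energy is said only for differences above 1.0 kcal/mol.

Taken at M06-2X/def2-TZVP, the reaction energy is -56.8 kcal/mol in the methyl member's case and -69.4 kcal/mol in the methoxy member's: the methoxy member is lower in reaction energy by 12.6 kcal/mol.

At ωB97M-V/def2-TZVP the reaction energy of the methyl member is -59.0 kcal/mol and that of the methoxy member -72.8 kcal/mol: the methoxy member is lower in reaction energy by 13.8 kcal/mol.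

On paper, the methoxy member's reaction forwards and the methyl member's backwards add up to an exchange, whose energy is the methoxy member's reaction energy less the methyl member's.

From M06-2X/def2-TZVP to ωB97M-V/def2-TZVP, -2.2 kcal/mol is the shift of the methyl member's reaction energy and -3.4 kcal/mol that of the methoxy member's; that takes the difference from -12.6 kcal/mol to -13.8 kcal/mol: a change of 1.2 kcal/mol.

From 377 reactions of this class 570 pairs were formed and counted: a pair's difference changes by a median of 0.3 kcal/mol, against 2.8 kcal/mol for a reaction energy alone, both as sizes; in eight pairs out of ten the change is 0.7 kcal/mol or less; a lower member is named at M06-2X/def2-TZVP in 473 pairs; at ωB97M-V/def2-TZVP that member stays lower in 444, gives way in none, and the call is too close in 29; this pair was itself counted.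

If the pair is a new one of this class, take the difference as it stands at M06-2X/def2-TZVP and use that value at ωB97M-V/def2-TZVP: eight pairs out of ten stay within 0.7 kcal/mol; of the 473 ranked pairs the ranking survives in 444; single reaction energies are shifted at least twice as much, 2.8 kcal/mol against 0.3 kcal/mol in the median; agreement between the two settings is counted; the accuracy of either level is a separate matter.

Carried over unchanged, this pair's difference would be off by 1.2 kcal/mol, outside the 0.7 kcal/mol allowed; at M06-2X/def2-TZVP as at ωB97M-V/def2-TZVP, the lower reaction energy belongs to the methoxy member.

How often such an estimate holds was counted on some computed cases of the class; for further cases it may hold less often.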